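Start with the frontier orbitals of the two molecules in `CC[N+:4](=[CH2:2])[O-:5].C[N:8]=[CH2:1]>>CC[N:4]1[CH2:2][N:8](C)[CH2:1][O:5]1`, where partner A is `[CH2:2]=[N+:4]([O-:5])CC`, which bears C2, N4 and O5, and partner B is `[CH2:1]=[N:8]C`, which bears C1 and N8. Partner A has the HOMO of partner A at -6.0 eV at B3LYP-D3(BJ)/def2-SVP and the LUMO of partner A at -0.6 eV at B3LYP-D3(BJ)/def2-SVP. Partner B has the HOMO of partner B at -6.9 eV at B3LYP-D3(BJ)/def2-SVP and the LUMO of partner B at -0.3 eV at B3LYP-D3(BJ)/def2-SVP. Which pairing of orbitals lies closer? The gap from the HOMO of partner A to the LUMO of partner B at B3LYP-D3(BJ)/def2-SVP, 5.8 eV, is smaller than the gap from the HOMO of partner B to the LUMO of partner A at B3LYP-D3(BJ)/def2-SVP, 6.3 eV.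

As drawn, from left to right, this step is a 1,3-dipolar cycloaddition of a nitrone to an imine.

Now read the drawing with me. In partner A, the positively charged nitrogen N4 carries an ethyl group, a double bond to the methylene carbon C2 and a single bond to the negatively charged oxygen O5. In partner B, N8 carries a methyl group and a double bond to the methylene carbon C1. What has to happen? Two bonds form, C2-N8 and O5-C1, and a five-membered ring closes through N4, C2, N8, C1 and O5. C2-N4 and N8-C1 each drop to a single bond.

That leaves you with open questions. How long are the new contacts at the saddle point? How far has each bond come? Does one of them run ahead?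

The optimised saddle point has a single imaginary frequency of 418i cm-1 and 2.04 Å for C2-N8 and 1.99 Å for O5-C1 at the transition state. To gauge progress, note that by bond order is meant the Wiberg bond order in the IAO basis, by charge the IAO charge, at B3LYP-D3(BJ)/def2-SVP. You find a bond order of 0.42 for C2-N8 at the transition state and a bond order of 0.42 for O5-C1. The bonds already present in the partners show a bond order of 1.39 for C2-N4, a bond order of 1.52 for N8-C1 and a bond order of 1.14 for N4-O5. How far along is that? On average the two forming bonds stand at 43% of their change in bond order, and this is a central transition state. And the two new bonds? At the transition state, O5-C1 and C2-N8 are about equally far along, with a synchronicity of 0.99 at the transition state. Over the whole path, along the path C2-N8 and O5-C1 change together, and along the path the bonds change in one stage.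

Which partner gives electrons? Partner A has given up 0.03 e of charge at the transition state, and partner B has taken up 0.03 e of charge at the transition state.

Now for the energies: the level is ωB97M-V/def2-TZVP//B3LYP-D3(BJ)/def2-SVP in the gas phase and the energies are given in free energy (harmonic, 1 M), unless something else is named; a barrier is counted from the separated molecules. The path computed for this step runs through the exo saddle point, though the endo one is lower in energy. How high is the climb? In the calculation it comes out as a barrier of 25.8 kcal/mol in free energy (harmonic, 1 M) above the separated molecules at ωB97M-V/def2-TZVP//B3LYP-D3(BJ)/def2-SVP in the gas phase. And where does the step end? The calculation closes it with a reaction energy in free energy (harmonic, 1 M) between the separate, relaxed molecules of the two sides at ωB97M-V/def2-TZVP//B3LYP-D3(BJ)/def2-SVP in the gas phase that comes to -11.4 kcal/mol.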